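The methyl member is drawn as `O=C1CC[N+:8](=[CH2:7])[N-:3]1.C[CH:9]=[CH2:5]>>C[C@@H:9]1[N:3]2C(=O)CC[N:8]2[CH2:7][CH2:5]1`, and the allyl member as `O=C1CC[N+:8](=[CH2:7])[N-:3]1.C=CC[CH:9]=[CH2:5]>>C=CC[C@@H:9]1[N:3]2C(=O)CC[N:8]2[CH2:7][CH2:5]1`. The pair shown is made of two reactions of a single class: each time, from left to right as drawn, a 1,3-dipolar cycloaddition of an azomethine imine to an alkene.

Both members have the same azomethine imine on the left-hand side, `[CH2:7]=[N+:8]1CCC(=O)[N-:3]1`. It is built on a five-membered ring that holds a carbonyl group. In that ring, N3 carries the negative formal charge and N8 the positive one, and N8 has a double bond to the methylene carbon C7 outside the ring. Beside it on the left-hand side stands an alkene in which the terminal carbon C5 is double-bonded to C9: `[CH2:5]=[CH:9]C` in the methyl member, `C=CC[CH:9]=[CH2:5]` in the allyl member. The right-hand side is a single molecule, `C[C@H:9]1[CH2:5][CH2:7][N:8]2CCC(=O)[N:3]12` in the methyl member and `C=CC[C@H:9]1[CH2:5][CH2:7][N:8]2CCC(=O)[N:3]12` in the allyl member, with two five-membered rings sharing the nitrogen-nitrogen bond. In both members, the new bonds C7-C5 and N3-C9 form, C7-N8 drops to a single bond, C5-C9 drops to a single bond, and the formal charges on N3 and N8 are gone. The one group changed is the group on C9, methyl in the methyl member and allyl in the allyl member. It stands directly on C9, an atom whose bonds change: on the alkene carbon on the left-hand side, and on the ring carbon bonded to N3 and C5 on the right-hand side. The terminal double bond of the allyl group lies further off, separated from C9 by one methylene carbon.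

The four numbers rest on the structures optimised at B3LYP-D3(BJ)/def2-SVP, on which the harmonic frequencies are computed at the same level; which member has the lower, that is the more negative, reaction energy is said only for differences above 1.0 kcal/mol; neither the level nor the medium changes: each number is a reaction energy at B3LYP-D3(BJ)/def2-SVP in the gas phase; either member's reaction energy is a difference between the separate, relaxed molecules of the two sides: right-hand side less left-hand side; the conditions behind a free energy are an ideal gas at 1 atm for each molecule, and 298.15 K; a product that is one molecule has less free motion than the two reactants had, and only the free energy counts that loss of entropy. In electronic energy the methyl member shows a reaction energy of -44.6 kcal/mol, the allyl member one of -45.3 kcal/mol; the two differ by 0.7 kcal/mol: too close to call. In free energy, -25.7 kcal/mol is computed as the reaction energy of the methyl member, -26.9 kcal/mol as that of the allyl member; the allyl member's reaction energy is the lower of the two, by 1.2 kcal/mol. The allyl member's reaction energy less the methyl member's equals the energy of an exchange on paper, in which the allyl member's reaction runs forwards and the methyl member's backwards. The shifts from electronic energy to free energy are +18.9 kcal/mol (the methyl member) and +18.4 kcal/mol (the allyl member); with its sign, the difference is -0.7 kcal/mol before and -1.2 kcal/mol after the change, 0.5 kcal/mol apart. Within the class (288 counted pairs from 303 reactions), the median shift of a reaction energy is 18.9 kcal/mol in size, the median change of a difference 0.5 kcal/mol; eight in ten differences change by 0.9 kcal/mol or less; 200 pairs can be ranked in electronic energy, and in free energy the ranking is unchanged in 175, reversed in none and lost, as too close, in 25; the pairs counted for the class include this pair. For one more pair from the class, take the difference as it stands in electronic energy and use that value in free energy: eight pairs out of ten stay within 0.9 kcal/mol; of the 200 ranked pairs the ranking survives in 175; one reaction energy alone shifts by 18.9 kcal/mol in the median, at least double the 0.5 kcal/mol of a difference; whether the harmonic treatment is right in itself, these counts do not say. This pair: a change of 0.5 kcal/mol in the difference, within the 0.9 kcal/mol that covers eight pairs in ten; and a ranking is possible in free energy (the allyl member lower) but not in electronic energy.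

How often such an estimate holds was counted on some computed cases of the class; for further cases it may hold less often.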